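On seeing `C1C[C@](c2ccccc2)(CN1c1c(F)c2c(c(c(cn2C2CC2)C(=O)O)=O)cc1F)C[N:9](CC)CCC[CH2:8][Br:2]>>c1(c(F)c2n(cc(c(c2cc1F)=O)C(=O)O)C1CC1)N1C[C@](c2ccccc2)(C[N+:9]2([CH2:8]CCC2)CC)CC1.[Br-:2]`, the forecaster thought of charge.

In kind, the step is a displacement of bromide by an amine of the same chain, which closes a ring.

Reading the drawing: N9 carries an ethyl group, a methylene joined to a ring carbon bearing a phenyl group, and a four-carbon chain whose end, C8, holds Br2. Two bonds change: N9-C8 forms and C8-Br2 breaks. The product has a five-membered ring around a cationic nitrogen, and bromide is the anion. The fluorinated quinolone acid is drawn the same on both sides.

The forecaster reasoned that two neutral centres would turn into a cation and an anion, with nothing outside the molecule to ease the growing charges. It expected the attraction within the ion pair to pay for that separation. The forecaster judged C8 open to attack as a primary carbon. It thought N9 a reasonably good nucleophile. The forecaster argued that the tether should freeze only a few rotors, and that this should keep the free energy barrier below that of a two-molecule analogue. It reasoned that the closing ring could not reach a linear arrangement of nitrogen, carbon and bromine, and that this would cost something. The forecaster concluded that bromide would have to leave substantially before the charge was stabilised. C8-Br2 was expected to be stretched well beyond its normal length. N9-C8 was expected to be fairly advanced, as in a late, product-like transition state.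

The origin of energies and geometries is OrbMol v2, a neural network potential. Barriers count from the path's first minimum, in gas-phase free energy (low modes after Grimme, at 298 K and 1 atm), save where noted.

For the climb, the calculation yields a 23.4 kcal/mol barrier. The blind forecast of 24.0 kcal/mol for the barrier came out 0.6 kcal/mol too high. Next comes a reaction energy of 9.2 kcal/mol, from the first minimum to the last, with the products still together as an ion pair. The path was followed from a single initial conformer.

Now the geometry. Wiberg bond orders stem from GFN2-xTB. The computed structure has a bond order of 0.32 for N9-C8 at the saddle beside a bond order of 0.54 for C8-Br2. By these bond orders, the saddle lies earlier than the late, product-like one that was forecast.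

For the carbon-bromine bond, the optimised structures give C8-Br2 at 1.96 Å at the start of the path and a C8-Br2 distance of 2.51 Å at the saddle. The forecast of 2.60 Å for C8-Br2 came out 0.09 Å too long.

The nitrogen-carbon bond shows N9-C8 at 1.54 Å in the path's last minimum and an N9-C8 distance of 2.06 Å at the saddle. The guess of 2.05 Å for N9-C8 was 0.01 Å too short. The potential was built to copy ωB97M-V/def2-TZVPD. The reaction energy is uphill only because nothing solvates the ions in the gas phase: in a polar solvent such a ring closure runs downhill, to the ammonium salt.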